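I begin with the groups at the reacting atoms: `CCOc1cc[n:1]cc1.C/C=C/[CH2:3][Br:9]>>C/C=C/[CH2:3][n+:1]1ccc(OCC)cc1.[Br-:9]`. N1 is the nitrogen of a six-membered ring. An ethoxy group sits on the ring carbon across from N1. C3 is a methylene carbon. It carries Br9, and a carbon-carbon double bond stands next to it. A methyl group sits on the other end of that double bond. Two bonds matter. N1-C3 forms. C3-Br9 breaks. N1 ends with a formal positive charge, and Br9 leaves as bromide.

The step drawn here, read from left to right, is a Menshutkin-type alkylation of an azine at nitrogen by an alkyl halide.

What would one expect from these structures alone? The forecaster reasoned that the double bond next to C3 should lower the barrier. The forecaster reasoned that the ethoxy group should make N1 a stronger nucleophile and should lower the barrier further. It thought that a good leaving group should let C3-Br9 change before N1-C3. It reasoned that the neutral nucleophile should build charge gradually, so the transition state should sit central. It concluded that the path should run in one stage, with no intermediate.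

Now I turn to the calculation, one question at a time. I need a convention for the energies: barriers are counted from the complex of the two partners; unless something else is named they are given in electronic energy, in a conductor-like polarizable continuum model of acetonitrile, at B3LYP-D3(BJ)/ma-def2-SVP (with p functions on hydrogen); the geometries were optimised in that medium too. By bond order is meant the Wiberg bond order in the IAO basis, by charge the IAO charge.

Where does the transition state lie? The transition state lies at 38% of the stretch of the path in which the bonds change. N1-C3 and C3-Br9 are the bonds to look at here. At 38% of the stretch of the path in which the bonds change the electronic energy at B3LYP-D3(BJ)/ma-def2-SVP (with p functions on hydrogen) in a conductor-like polarizable continuum model of acetonitrile is 7.0 kcal/mol above the complex of the two partners, with N1-C3 at 2.41 Å (bond order 0.18), C3-Br9 at 2.54 Å (0.43). On the position of the saddle point, the blind forecast that the transition state would be central does not hold: the two forming and breaking bonds have made 36% of their change in bond order at the transition state, on average: by that measure (under 40% early, over 60% late) it is early; where it lies on the way, in per cent of the stretch, is another measure.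

Do the two bonds change together or one after the other? The blind forecast that C3-Br9 would change before N1-C3 along the path holds: along the path C3-Br9 changes before N1-C3. For the two bonds in turn, C3-Br9 reaches half of its change at 36% of the stretch of the path in which the bonds change, and N1-C3 reaches half of its change at 65% of that stretch. For the profile as a whole, the blind forecast that the path would run in one stage holds: the path has a single stage.

How high is the climb? The calculation gives a barrier in electronic energy above the complex of the two partners at ωB97M-V/def2-TZVP//B3LYP-D3(BJ)/ma-def2-SVP (with p functions on hydrogen) in a conductor-like polarizable continuum model of acetonitrile that comes to 13.5 kcal/mol. Beside it stands a barrier in electronic energy above the complex of the two partners at B3LYP-D3(BJ)/ma-def2-SVP (with p functions on hydrogen) in a conductor-like polarizable continuum model of acetonitrile that comes to 7.0 kcal/mol. The blind forecast of 18.0 kcal/mol for the barrier in electronic energy above the complex of the two partners at B3LYP-D3(BJ)/ma-def2-SVP (with p functions on hydrogen) in a conductor-like polarizable continuum model of acetonitrile was 11.0 kcal/mol too high.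

Now C3 and Br9 once more, with N1 beside them, at a point beyond the saddle. At 96% of the stretch of the path in which the bonds change the electronic energy at B3LYP-D3(BJ)/ma-def2-SVP (with p functions on hydrogen) in a conductor-like polarizable continuum model of acetonitrile is 13.9 kcal/mol below the complex of the two partners, with N1-C3 at 1.67 Å (bond order 0.81), C3-Br9 at 3.20 Å (0.03). The point at 96% of that stretch is not the path's end: its energy stands 13.6 kcal/mol above the minimum at the product end of the path. I note a reaction energy in electronic energy between the minima at the two ends of the path at B3LYP-D3(BJ)/ma-def2-SVP (with p functions on hydrogen) in a conductor-like polarizable continuum model of acetonitrile that comes to -27.5 kcal/mol.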